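Start with the groups on the reacting atoms, as they stand in `COC(=O)[c:1]1oc(=O)[cH:8][cH:4][cH:3]1.CO[C:6]#[C:5]C>>COC(=O)[C@@:1]12OC(=O)[C@@H:8]([CH:4]=[CH:3]1)[C:6](OC)=[C:5]2C`. As drawn, from left to right, this step is a Diels-Alder reaction of a 2-pyrone with an alkyne. The pyrone is a ring of five carbons and one oxygen, with a carbonyl group in the ring right next to that oxygen. C1 is bonded to the ring oxygen on its other side; it carries a methyl ester group and has no hydrogen. C8 is bonded to the ring carbonyl carbon and carries one hydrogen. C3 and C4 lie between C1 and C8, each with one hydrogen. In the alkyne, C6 carries a methoxy group through its oxygen, C5 carries a methyl group, and a triple bond joins C6 and C5. The product is a single molecule built from both partners, a bridged bicyclic lactone with C1 and C8 as its bridgeheads. Three bridges of two atoms each join them: the ring oxygen with the carbonyl carbon, C3 with C4, and C5 with C6. C1-C5 is a new bond, which ties the ester-bearing carbon to the methyl-bearing carbon. C8-C6 is the other new bond, which ties the ring carbon next to the carbonyl to the methoxy-bearing carbon. Of the bonds on the left, none is gone outright. C8-C4 drops to a single bond, and C3-C1 drops to a single bond. C4-C3 rises to a double bond. The triple bond C6-C5 of the alkyne stands as a double bond in the product. A reaction energy is the difference between the separate, relaxed molecules of the two sides; the energies are electronic, in the gas phase; the geometries come from B3LYP-D3(BJ)/def2-SVP and stay the same at both levels. For this step the calculation gives a reaction energy of -37.5 kcal/mol at M06-2X/def2-TZVP and of -44.1 kcal/mol at ωB97M-V/def2-TZVP: the reaction energy shifts by -6.6 kcal/mol. Within the class, over 389 counted steps, the shift has a median of -4.9 kcal/mol, eight of ten from -5.9 kcal/mol to -4.3 kcal/mol; this step is among those counted and lies under that span. On a further step of the class, the class's rule gives its reaction energy at ωB97M-V/def2-TZVP as the one at M06-2X/def2-TZVP less 4.9 kcal/mol, usually to within 1.0 kcal/mol (how far the span above reaches from its median); the margin tells how well the one level can stand in for the other in this class, not how accurate either is. Worked on this step, -37.5 kcal/mol less 4.9 kcal/mol makes -42.4 kcal/mol, where ωB97M-V/def2-TZVP gives -44.1 kcal/mol; 1.7 kcal/mol apart, outside the margin.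

How often such an estimate holds was counted on some computed cases of the class; for further cases it may hold less often.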